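Question: for the cycloaddition `Br[C:2]#[N+:3][O-:4].CC(=O)/[CH:1]=[CH:5]/C(C)C>>CC(=O)[C@H:1]1[O:4][N:3]=[C:2](Br)[C@@H:5]1C(C)C`, how high is the barrier, and how far does that number depend on the level of theory at which it is evaluated?

Answer. C2-C5 forms and O4-C1 forms; these are the two new bonds. They join the two ends of `Br[C:2]#[N+:3][O-:4]`, the carbon C2 that carries bromine and the oxygen O4 that carries the negative formal charge, to the two alkene carbons of `CC(=O)/[CH:1]=[CH:5]/C(C)C`. C1 is the alkene carbon next to the acetyl group, and C5 is the one that bears the isopropyl group. Inside the two reactants, C2-N3 drops to a double bond and C5-C1 drops to a single bond. The product `CC(=O)[C@H:1]1[O:4][N:3]=[C:2](Br)[C@@H:5]1C(C)C` is a five-membered heterocycle in which C1 is bonded to O4 and C5 to C2, with bromine still on C2. At the saddle point the reacting atoms form a ring of five atoms, and the acetyl carbonyl group is s-cis to the reacting C5-C1 double bond. All stationary points, the saddle point and the minima on both sides of it, were optimised at B3LYP-D3(BJ)/def2-SVP; every other level named below is a single point on those geometries.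

What does the climb to this saddle point cost, and what does ring closure return? A convention comes before the energies: unless something else is named, an energy here is an electronic energy at B3LYP-D3(BJ)/def2-SVP in the gas phase, and a barrier is counted from the separated molecules. At the geometry's own level the calculation finds a barrier of 2.1 kcal/mol in electronic energy above the separated molecules at B3LYP-D3(BJ)/def2-SVP in the gas phase. The closing of the ring comes out as a -50.1 kcal/mol reaction energy in electronic energy between the separate, relaxed molecules of the two sides at B3LYP-D3(BJ)/def2-SVP in the gas phase.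

What do the other basis sets give with the same functional? One single point yields a barrier of 0.1 kcal/mol in electronic energy above the separated molecules at B3LYP-D3(BJ)/6-31G(d)//B3LYP-D3(BJ)/def2-SVP in the gas phase. Set against the geometry's own level, in electronic energy in the gas phase, the change from B3LYP-D3(BJ)/def2-SVP to B3LYP-D3(BJ)/6-31G(d)//B3LYP-D3(BJ)/def2-SVP lowers the barrier, counted from the separated molecules, by 2.0 kcal/mol. The second single point has a barrier of 4.5 kcal/mol in electronic energy above the separated molecules at B3LYP-D3(BJ)/def2-TZVP//B3LYP-D3(BJ)/def2-SVP in the gas phase. Here in electronic energy in the gas phase, the change from B3LYP-D3(BJ)/def2-SVP to B3LYP-D3(BJ)/def2-TZVP//B3LYP-D3(BJ)/def2-SVP raises the barrier, counted from the separated molecules, by 2.4 kcal/mol.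

What do the remaining three levels give? Next stands a barrier of 6.3 kcal/mol in electronic energy above the separated molecules at M06-2X/6-31G(d)//B3LYP-D3(BJ)/def2-SVP in the gas phase, beside a -61.6 kcal/mol reaction energy in electronic energy between the separate, relaxed molecules of the two sides at M06-2X/6-31G(d)//B3LYP-D3(BJ)/def2-SVP in the gas phase. For this level, in electronic energy in the gas phase, the change from B3LYP-D3(BJ)/def2-SVP to M06-2X/6-31G(d)//B3LYP-D3(BJ)/def2-SVP raises the barrier, counted from the separated molecules, by 4.2 kcal/mol. Then comes a barrier of 5.1 kcal/mol in electronic energy above the separated molecules at PBE0-D3(BJ)/def2-TZVP//B3LYP-D3(BJ)/def2-SVP in the gas phase. In this case in electronic energy in the gas phase, the change from B3LYP-D3(BJ)/def2-SVP to PBE0-D3(BJ)/def2-TZVP//B3LYP-D3(BJ)/def2-SVP raises the barrier, counted from the separated molecules, by 3.0 kcal/mol. The remaining single point puts the saddle point at a barrier of 9.7 kcal/mol in electronic energy above the separated molecules at ωB97X-D/def2-TZVP//B3LYP-D3(BJ)/def2-SVP in the gas phase. For it, in electronic energy in the gas phase, the change from B3LYP-D3(BJ)/def2-SVP to ωB97X-D/def2-TZVP//B3LYP-D3(BJ)/def2-SVP raises the barrier, counted from the separated molecules, by 7.6 kcal/mol.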